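Question: follow the reaction `Brc1ccc([CH2:9][OH:1])cc1.C1CC[C:8](=[O:2])C1>>Brc1ccc([CH:9]=[O:1])cc1.C1CC[CH:8]([OH:2])C1` along its path from the reactant end to the product end, and state where the transition state lies and how high the barrier is.

Answer: at the reactant end stand two molecules, the alcohol `[OH:1][CH2:9]c1ccc(Br)cc1` and the ketone `[O:2]=[C:8]1CCCC1`. As drawn, from left to right, this step is an uncatalysed transfer of two hydrogens from an alcohol to a carbonyl group. In the alcohol, C9 is a methylene carbon on a benzene ring that carries a bromine atom at the opposite ring position. C9 holds H9 and O1, and O1 holds H1. The ketone is a five-membered ring. Its carbonyl group is C8 doubly bonded to O2, and C8 carries no hydrogen. The products as drawn are the aldehyde `O=Cc1ccc(Br)cc1` and the alcohol `OC1CCCC1`.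

H9 is bonded to carbon on both sides of the arrow, to C9 on the left and to C8 on the right. H1 is bonded to oxygen on both sides, to O1 on the left and to O2 on the right. So H9-C9 and O1-H1 must break, while H9-C8 and H1-O2 form: two bonds break and two form. C9-O1 gains double-bond character, and C8-O2 drops to a single bond. C9 keeps its bond to the benzene ring, and C8 keeps its two ring bonds. The benzene ring, the bromine atom and the other four carbons of the five-membered ring are drawn alike on both sides.

Two conventions apply along the path. Unless something else is named, an energy here is an electronic energy at B3LYP-D3(BJ)/def2-SVP in the gas phase, and a barrier is counted from the complex of the two partners. Charges are IAO charges and bond orders are Wiberg bond orders in the IAO basis. The path runs in one stage.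

H9 and H1 are the atoms to watch, and at 24% of the stretch of the path in which the bonds change the electronic energy at B3LYP-D3(BJ)/def2-SVP in the gas phase is 20.1 kcal/mol above the complex of the two partners, with H9-C8 at 1.71 Å (bond order 0.10), H1-O2 at 1.49 Å (0.16), H9-C9 at 1.12 Å (0.83), O1-H1 at 0.99 Å (0.71).

Where does the transition state lie? The transition state lies at 48% of the stretch of the path in which the bonds change, and judged by how far the bond changes have come, the transition state is central. What surrounds H9 and H1 at that saddle point? At 48% of the stretch of the path in which the bonds change the electronic energy at B3LYP-D3(BJ)/def2-SVP in the gas phase is 34.0 kcal/mol above the complex of the two partners, with H9-C8 at 1.34 Å (bond order 0.44), H1-O2 at 1.18 Å (0.46), H9-C9 at 1.33 Å (0.47), O1-H1 at 1.21 Å (0.42).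

How high is the barrier? The calculation gives a barrier in electronic energy above the complex of the two partners at B3LYP-D3(BJ)/def2-SVP in the gas phase that comes to 34.0 kcal/mol. Beside it stands a barrier in electronic energy above the complex of the two partners at ωB97M-V/def2-TZVP//B3LYP-D3(BJ)/def2-SVP in the gas phase that comes to 39.6 kcal/mol.

C8 and O2 are the atoms to look at next, and at 96% of the stretch of the path in which the bonds change the electronic energy at B3LYP-D3(BJ)/def2-SVP in the gas phase is 18.4 kcal/mol above the complex of the two partners, with H9-C8 at 1.11 Å (bond order 0.85), H1-O2 at 0.98 Å (0.78), H9-C9 at 1.77 Å (0.08), O1-H1 at 1.70 Å (0.09). At 96% of that stretch the path is not yet at its end: the energy there lies 13.3 kcal/mol above the minimum at the product end of the path. The step comes with a reaction energy of 5.1 kcal/mol in electronic energy between the minima at the two ends of the path at B3LYP-D3(BJ)/def2-SVP in the gas phase.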